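`C[C:9]#[N+:1][C-:6](c1ccoc1)[CH:8]=[CH2:5]`

Which bonds have to be made and broken, C9-C5 and C9-N1 among them, to read `C[C:9]#[N+:1][C-:6](c1ccoc1)[CH:8]=[CH2:5]>>C[C:9]1=[N:1][C:6](c2ccoc2)=[CH:8][CH2:5]1` from left to right? The step drawn here, read from left to right, is a 1,5-electrocyclisation of a C-vinyl nitrile ylide.

One bond has to be made, C9-C5, and none has to be broken outright; the other drawn changes are changes of bond order. The reactant is an open chain of five reacting atoms, running C9, N1, C6, C8, C5. It carries a formal positive charge on N1 and a formal negative charge on C6, so it is neutral overall. C9 is triply bonded to N1 and bears a methyl group. N1 bears nothing beyond C9 and C6. C6 bears a furan ring, joined through the ring carbon next but one to the oxygen, and the vinyl group. In that vinyl group, C8 is the inner carbon with one hydrogen, and C5 is the methylene end with two hydrogens.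

The new bond C9-C5 joins the two ends of the chain. C9-N1 drops to a double bond, C8-C5 drops to a single bond, and C6-C8 rises to a double bond. The methyl group and the furan ring stand outside these bond changes, and every hydrogen stays on its carbon.

What is new in the product is a five-membered ring containing one nitrogen atom, and the formal charges are gone. On that ring, C9 bears the methyl group and a double bond to N1, C6 bears the furan ring and a double bond to C8, and C5 is a methylene group bonded to C8 and C9.

Barriers from the reactant at its lowest located minimum, in electronic energy, in the gas phase, on geometries optimised at B3LYP-D3(BJ)/def2-SVP. The barrier of this step: 11.9 kcal/mol at M06-2X/def2-TZVP; 9.2 kcal/mol at ωB97M-V/def2-TZVP; the move, -2.7 kcal/mol. That move has a median of -2.8 kcal/mol in its class (66 steps computed alike) and runs from -3.2 kcal/mol to -2.6 kcal/mol in eight of ten: this step lies inside that span. A next step of this class computed alike: its barrier at M06-2X/def2-TZVP plus the class's median, give or take 0.4 kcal/mol, is what to expect at ωB97M-V/def2-TZVP: it held in eight of ten or more of these steps. For this step too the sum came within the allowance: 9.1 kcal/mol, 0.1 kcal/mol from its barrier at ωB97M-V/def2-TZVP; without the median added the miss is 2.7 kcal/mol; this step is one of the 66 steps counted.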